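The groups on and next to the reacting atoms can be read straight off the drawing: `C/[CH:7]=[CH:2]/[CH2:9][SiH2:3]c1cccc(F)c1>>C[C@@H:7]([CH:2]=[CH2:9])[SiH2:3]c1cccc(F)c1`. The step drawn here, read from left to right, is a 1,3-silyl shift of an allylsilane.

The silicon atom, Si3, carries two hydrogens and an aryl ring, a benzene ring with one fluorine meta to silicon. Its fourth bond goes to C9, a methylene carbon. C9 is joined to C2, a vinylic carbon with one hydrogen, and C2 is double-bonded to C7. C7 also bears one hydrogen, and its remaining substituent is a methyl group. The double bond is drawn trans, with the methyl group on one side and C9 on the other. The reactant is an open chain of four carbons with silicon on one end, and the aryl ring is the one ring in the molecule. That ring takes no part in the bond changes as drawn.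

Four bonds change, all among the atoms Si3, C9, C2 and C7. Si3-C7 forms. Si3-C9 breaks. C9-C2 rises to a double bond, and C2-C7 drops to a single bond. Silicon keeps its two hydrogens and its aryl ring, and the methyl group stays on C7. No hydrogen changes its carbon.

The product is a branched silane. C7 now bears silicon, the methyl group, one hydrogen and a vinyl group, four different substituents, and it is drawn as a stereocentre of one handedness. The reactant has no stereocentre. C9 is now the terminal methylene of that vinyl group, and C2 is its inner carbon.

Both barriers count from the reactant at its lowest located minimum, at B3LYP-D3(BJ)/def2-SVP in the gas phase, with geometries and harmonic frequencies of that level; in this class one molecule passes through the saddle point. Vibrations keep half a quantum each even at absolute zero: the zero-point energy; its change on the way to the saddle point goes into the barrier. This reaction's barrier: 51.6 kcal/mol in electronic energy, 50.2 kcal/mol with zero-point energy; the correction is -1.4 kcal/mol. 145 reactions counted for the class: a median correction of -1.1 kcal/mol, four in five between -1.3 kcal/mol and -0.9 kcal/mol. Among these reactions a correction of -1.1 kcal/mol brought the electronic barrier to the one with zero-point energy, within a margin of 0.2 kcal/mol, in at least four cases in five. For this reaction the median correction gives 50.5 kcal/mol, the computed barrier 50.2 kcal/mol: a gap of 0.3 kcal/mol, outside the margin.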